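`C=[CH:6][C:7](=C)[C:9](N)(O)[NH2:4]`

What barrier do two kinds of calculation on one set of geometries give for this step, where does the step stand in its class, and what is to be allowed for on a next step of that class? As drawn, C9 carries a hydroxyl group and two amino groups, one of them N4, and its fourth bond runs to C7, which bears a methylene end by a double bond and, as its third neighbour, the vinyl carbon C6. The reaction is `C=[CH:6][C:7](=C)[C:9](N)(O)[NH2:4]>>C=[C:7]=[C:9](N)O.C=[CH:6][NH2:4]`. The class of this step gathers steps that start from one molecule, drawn from two public data sets and recomputed alike, in each of which, as here, a carbon-nitrogen bond forms, a carbon-carbon bond breaks, a carbon-nitrogen bond breaks and a carbon-carbon single bond becomes a double bond. In the steps of one class the same bonds change and the same ones share an atom; the members have at most 10 non-hydrogen atoms. The reactant is an open-chain diene with C6 and C7 as its two inner carbons. The step carries N4 across from C9 to C6: N4-C6 forms, C9-N4 breaks, C7-C6 breaks, and the single bond C9-C7 rises to a double bond. At the saddle point the reacting atoms N4, C6, C7 and C9 form a ring of four atoms. One product, `C=[C:7]=[C:9](N)O`, is an allene in which C7 bears double bonds to its methylene carbon and to C9. The other, `C=[CH:6][NH2:4]`, is vinylamine, in which C6 now bears N4. Electronic energies in the gas phase, barriers from the minimum at the reactant end of the path; both levels on geometries from B3LYP-D3(BJ)/def2-SVP. From M06-2X/def2-TZVP to ωB97M-V/def2-TZVP this step's barrier goes from 77.4 kcal/mol to 75.8 kcal/mol: by -1.6 kcal/mol. Eight of ten of the 419 steps of its class computed alike show a move between -1.2 kcal/mol and +1.2 kcal/mol, with a median of +0.1 kcal/mol: this step lies under the lower end of that span. A small median move, +0.1 kcal/mol: the allowance is what to mind; the barrier at ωB97M-V/def2-TZVP of a next step computed alike is estimated by its barrier at M06-2X/def2-TZVP with the class's median added, give or take 1.3 kcal/mol: the sum lay that near in eight of ten or more of the steps counted. Taken as it is, this step's barrier at M06-2X/def2-TZVP misses the one at ωB97M-V/def2-TZVP by 1.6 kcal/mol; with the median added the sum reads 77.5 kcal/mol and misses by 1.7 kcal/mol: outside the allowance; on this step the median added makes the miss larger, not smaller. This step is one of the 419 steps counted.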